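`CC(=O)Oc1ccc[c:2]([N:9]=[N+:8]=[N-:4])[n:3]1`

The one bond that has to be made is N3-N4, which joins the ring nitrogen of the pyridine to the terminal nitrogen of the azide group, and no bond breaks as drawn. In the same step, C2-N9 gains double-bond character. N8-N4, drawn as a double bond in the azide group, becomes a bond of the new ring. The whole change is `CC(=O)Oc1ccc[c:2]([N:9]=[N+:8]=[N-:4])[n:3]1>>CC(=O)Oc1ccc[c:2]2[n:9][n:8][n:4][n:3]12`.

The reactant, `CC(=O)Oc1ccc[c:2]([N:9]=[N+:8]=[N-:4])[n:3]1`, is a pyridine that carries a substituent on each of the two ring carbons flanking the ring nitrogen. C2, bonded to N3, holds the azide group through N9. Within that group, N8 is the central nitrogen and has a formal positive charge, while N4 is the terminal nitrogen and has a formal negative charge. The other carbon bonded to N3 holds an acetoxy group, attached through its single-bonded ester oxygen. The three remaining ring carbons each carry a hydrogen.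

The product, `CC(=O)Oc1ccc[c:2]2[n:9][n:8][n:4][n:3]12`, is an isomer of the reactant and has no formal charges as drawn. Its skeleton is a five-membered tetrazole ring fused to a six-membered ring. The new ring runs through C2, N9, N8, N4 and N3. C2 and N3 are the two atoms shared by both rings, and N3 now has three ring bonds: to C2, to N4 and to the carbon with the acetoxy group. That group stays on the same carbon in the product, and its ester oxygen, carbonyl and methyl group are unchanged. The acetoxy-bearing carbon therefore sits directly beside the shared nitrogen N3. The three hydrogen-bearing carbons also remain in the six-membered ring, which now holds N3 as its only nitrogen.

For this reaction's class there is a card, counted over 40 reactions that we computed ourselves; as drawn, each is an azide-tetrazole ring closure, and each has a path that joins its two ends; all of them start from a 2-azidopyridine with a group at position 6. Energies are electronic energies at ωB97M-V/def2-TZVP//B3LYP-D3(BJ)/def2-SVP in the gas phase; a barrier counts from the minimum at the reactant end of the path. Eight of ten barriers of the card lie between 19.6 kcal/mol and 22.3 kcal/mol; the median is 20.2 kcal/mol. The card's test on itself: each member is left out in turn and given the median of the others; the mean absolute error is 0.9 kcal/mol, and 88% of the estimates lie within two kcal/mol. For this reaction the estimate, the median of the other members, is 20.2 kcal/mol. Calculated, the barrier is 21.7 kcal/mol. Among the card's barriers this one lies inside the span that holds eight of ten. The estimate came out 1.5 kcal/mol too low, a miss larger than the card's mean error of 0.9 kcal/mol. At the saddle point, for N3-N4 eight of ten of the card's reactions have 1.89 Å to 1.98 Å, the card estimates 1.96 Å, and the calculation gives 1.93 Å. Judged by how far the bond changes have come, the transition state is central.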